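I start with what is drawn. The reactant is `C[NH:4][CH2:3][CH:6]=[O:1]`. N4 carries a methyl group, the hydrogen H4 and the methylene carbon C3. C3 is bonded to the aldehyde carbon C6. C6 carries the hydrogen H6 and the oxygen O1.

Now the products: `[C-:6]#[O+:1]`, `[CH2:3]=[N:4]C` and `[H][H]`. One molecule becomes three. I go through the bonds. C6-H6 breaks. N4-H4 breaks. C3-C6 breaks. H4-H6 forms, and that pair of atoms leaves as the hydrogen molecule. C3-N4 rises to a double bond, which makes the imine. O1 stays on C6 and goes off with it as carbon monoxide, with C6-O1 rising to a triple bond.

I trace the atoms involved at the saddle point: H4, N4, C3, C6, H6, and back to H4. Five reacting atoms form a ring there. O1 is the sixth reacting atom, and the C6-O1 bond lies outside that ring.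

The saddle point and the minima on both sides were optimised at B3LYP-D3(BJ)/def2-SVP. Every other level is a single point on those geometries. I fix the convention now: what follows is electronic energy at B3LYP-D3(BJ)/def2-SVP in the gas phase wherever nothing else is named, with each barrier counted from the minimum at the reactant end of the path.

How high is the barrier at the geometry's own level? What do the other levels give for this same saddle point? By how much does each differ from the starting value?

Now the barriers. In the calculation, the barrier in electronic energy above the minimum at the reactant end of the path in the gas phase, always with the saddle point and the minima on both sides as optimised at B3LYP-D3(BJ)/def2-SVP, comes to 65.7 kcal/mol at B3LYP-D3(BJ)/def2-SVP, 66.9 kcal/mol at B3LYP/def2-SVP, 70.3 kcal/mol at M06-2X/def2-TZVP and 70.1 kcal/mol at ωB97M-V/def2-TZVP.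

Next the reaction energies. The geometry's own level yields a reaction energy of 32.4 kcal/mol in electronic energy between the minima at the two ends of the path at B3LYP-D3(BJ)/def2-SVP in the gas phase. With the dispersion term left out I get a reaction energy of 31.1 kcal/mol in electronic energy between the minima at the two ends of the path at B3LYP/def2-SVP//B3LYP-D3(BJ)/def2-SVP in the gas phase. Then comes a reaction energy of 28.8 kcal/mol in electronic energy between the minima at the two ends of the path at M06-2X/def2-TZVP//B3LYP-D3(BJ)/def2-SVP in the gas phase. The fourth value is a reaction energy of 28.2 kcal/mol in electronic energy between the minima at the two ends of the path at ωB97M-V/def2-TZVP//B3LYP-D3(BJ)/def2-SVP in the gas phase.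

Now the shifts, in the same order of levels. As for the dispersion term, at B3LYP-D3(BJ)/def2-SVP, in electronic energy, the D3(BJ) dispersion term lowers the barrier, counted from the minimum at the reactant end of the path, by 1.2 kcal/mol. Going from B3LYP-D3(BJ)/def2-SVP to M06-2X/def2-TZVP//B3LYP-D3(BJ)/def2-SVP, in electronic energy in the gas phase, raises the barrier, counted from the minimum at the reactant end of the path, by 4.6 kcal/mol. Going from B3LYP-D3(BJ)/def2-SVP to ωB97M-V/def2-TZVP//B3LYP-D3(BJ)/def2-SVP, in electronic energy in the gas phase, raises the barrier, counted from the minimum at the reactant end of the path, by 4.4 kcal/mol.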